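Here is the problem as it is set. Take the step `C=[C:5](N)[N:8](N)/[C:4](O)=[C:3](\C)N>>C=[C:5](N)[C@:3](C)(N)/[C:4](O)=[N:8]/N`. How high is the barrier, and where does the saddle point stand between the two sides? On the convention, energies are given in electronic energy at B3LYP-D3/TZVP in the gas phase, unless something else is named, and a barrier is counted from the reactant as the data set optimised it on its own. The RGD1 data set gives the energies, at B3LYP-D3/TZVP; ours, on the set's geometries, are the bond orders and charges, at B3LYP-D3(BJ)/def2-SVP; the set assigned the saddle point to this reaction with a trained classifier, and it reports no path followed from it at a DFT level.

Now the solution, and you begin with the drawn structures. What is bonded to what in the reactant? N8 carries three groups: an amino group, the carbon C5 and the carbon C4. C5 has an amino group and a double bond to a terminal methylene. C4 bears a hydroxyl group and is double-bonded to C3, which bears a methyl group and an amino group. What has changed in the product? C5, with its methylene and its amino group intact, is bonded to C3. So C5-C3 forms and N8-C5 breaks. N8-C4 rises to a double bond, and C4-C3 drops to a single bond. C3 now has four different groups and is a stereocentre. Count the reacting atoms: C5, N8, C4 and C3 make a ring of four atoms at the transition state.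

What would you expect from this, with no computer at hand? A forecaster who saw only the structures reasoned that a shift of a vinyl group within a four-membered array should be intrinsically costly. It reasoned that the substituents would soften this. The forecaster pictured C5 as able to carry positive character when its bond to nitrogen stretches, and it thought that the remaining three atoms would act as a delocalised, negatively charged partner. To the forecaster the step should be close to a recombination of an internal ion pair, so it expected the barrier to be brought down from that of an unsubstituted shift. For the geometry it expected the bond to nitrogen to be considerably stretched and the new carbon-carbon bond to be still long.

How high is the barrier? The calculation gives a 64.0 kcal/mol barrier in electronic energy at B3LYP-D3/TZVP in the gas phase (above the reactant as the data set optimised it on its own). On that height: the blind forecast of 37.0 kcal/mol for the barrier in electronic energy at B3LYP-D3/TZVP in the gas phase (above the reactant as the data set optimised it on its own) came out 27.0 kcal/mol too low.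

What about the two sides? The calculation gives a reaction energy of -13.4 kcal/mol in electronic energy at B3LYP-D3/TZVP in the gas phase (between the molecules of the two sides, each as the data set optimised it on its own). For the way back it gives a reverse barrier in electronic energy at B3LYP-D3/TZVP in the gas phase (above the product as the data set optimised it on its own) that comes to 77.4 kcal/mol.

Next, the geometry of the four-membered ring. The calculation gives 1.92 Å for C5-C3 and 1.60 Å for N8-C5 at the transition state. On the forming bond: the forecast of 2.20 Å for C5-C3 came out 0.28 Å too long. On the breaking bond: the forecast of 1.95 Å for N8-C5 came out 0.35 Å too long.

How far has each bond changed? One word on terms: by bond order is meant the Wiberg bond order in the IAO basis, by charge the IAO charge, at B3LYP-D3(BJ)/def2-SVP on the data set's geometries. The calculation finds a bond order of 0.52 for C5-C3 at the transition state and a bond order of 0.72 for N8-C5. In shares of the change, C5-C3 has made 54% of its change in bond order, and N8-C5 has made 28% of its change in bond order. On the pair: at the transition state, C5-C3 is further along than N8-C5. The two bonds that shift their order show a bond order of 1.49 for N8-C4 at the transition state and a bond order of 1.07 for C4-C3.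

And the charges on the reacting atoms? The calculation puts a charge of 0.20 e on C5, a charge of -0.05 e on N8 and a charge of -0.01 e on C3.

Where, then, does the saddle point stand? As the calculation has it, on average the two forming and breaking bonds stand at 41% of their change in bond order, and the saddle point is central.

In short: a barrier of 64.0 kcal/mol in electronic energy at B3LYP-D3/TZVP in the gas phase (above the reactant as the data set optimised it on its own); a central transition state.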